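The step as drawn is `CS(=O)(=O)[N:9]=[N+:7]=[N-:5].C1CC1[CH:4]=[CH2:3]>>CS(=O)(=O)[N:9]1[N:7]=[N:5][CH2:3][C@H:4]1C1CC1`. On the left, N9 carries the sulfonyl group, whose sulfur bears a methyl group and two oxygens. N7 stands between N9 and N5, with the formal positive charge on N7 and the formal negative charge on the terminal N5. In the second molecule, C4 carries the cyclopropyl group, and C3 is a plain methylene end. The step drawn here, read from left to right, is a 1,3-dipolar cycloaddition of an azide to an alkene. Partner A is `CS(=O)(=O)[N:9]=[N+:7]=[N-:5]`, which bears N5, N7 and N9, and partner B is `[CH2:3]=[CH:4]C1CC1`, which bears C3 and C4.

Two bonds form, N9-C4 and N5-C3. C4-C3 drops to a single bond, and so does N9-N7. The product carries a five-membered ring, in which the sulfonyl group and the cyclopropyl group stand on neighbouring atoms, N9 and C4.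

What might the structures alone lead one to anticipate? The forecaster reasoned that the sulfonyl group would pull electron density away from N9 and leave N5 as the more reactive nitrogen. It thought that C3 would be the more accessible carbon. The forecaster concluded that N5-C3 would be the further developed bond at the transition state and that N9-C4 would lag and be longer. For the height of the barrier, the forecaster reasoned that the sulfonyl group would activate partner A and that the cyclopropyl group would do little to help partner B.

Now the saddle point itself. The optimised structure has N9-C4 at 2.25 Å and N5-C3 at 2.06 Å at the transition state. The forecast of 2.35 Å for N9-C4 was 0.10 Å too long, which counts as a hit. At the other forming contact, the forecast of 2.05 Å for N5-C3 was 0.01 Å too short, which counts as a hit.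

Lengths alone leave open how much bonding has developed. Bond orders are Wiberg bond orders in the IAO basis and charges are IAO charges, at B3LYP-D3(BJ)/def2-SVP. On this measure the saddle point has an N5-C3 bond order of 0.42 at the transition state and an N9-C4 bond order of 0.25. N5-C3 has covered 42% of the way to its product bond order, and N9-C4 has covered 26% of the way to its product bond order. Among the bonds already present, the calculation has a C4-C3 bond order of 1.50 and an N9-N7 bond order of 1.36. Along the path N9-C4 lags behind N5-C3. Regarding the sequence of the two new bonds, the blind forecast that N5-C3 would be further along than N9-C4 at the transition state holds: N5-C3 is further along than N9-C4 at the transition state. The saddle point is early, and along the path the bonds change in one stage.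

Which partner gives electrons on the way to this point? Partner B has given up 0.20 e of charge at the transition state, and partner A has taken up 0.20 e of charge at the transition state. Among the frontier orbitals, the gap from the HOMO of partner B to the LUMO of partner A at B3LYP-D3(BJ)/def2-SVP, 4.5 eV, is smaller than the gap from the HOMO of partner A to the LUMO of partner B at B3LYP-D3(BJ)/def2-SVP, 8.6 eV.

The remaining questions concern energy. The level is ωB97M-V/def2-TZVP//B3LYP-D3(BJ)/def2-SVP in the gas phase, the energies are given in electronic energy and a barrier is counted from the separated molecules, unless something else is named. What does it cost to bend each partner into its shape at the saddle point? The electronic distortion energy of partner A at B3LYP-D3(BJ)/def2-SVP in the gas phase, 27.1 kcal/mol, is larger than that of partner B, 6.2 kcal/mol. Against this cost stands an electronic interaction energy of -23.1 kcal/mol between the two distorted partners at the transition state at B3LYP-D3(BJ)/def2-SVP in the gas phase.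

How high is the climb, then? The calculation arrives at a barrier that comes to 17.5 kcal/mol in electronic energy above the separated molecules at ωB97M-V/def2-TZVP//B3LYP-D3(BJ)/def2-SVP in the gas phase. The blind forecast of 18.0 kcal/mol for the barrier in electronic energy above the separated molecules at ωB97M-V/def2-TZVP//B3LYP-D3(BJ)/def2-SVP in the gas phase was 0.5 kcal/mol too high, which counts as a hit. Where does the step end? Its end point lies at a -31.1 kcal/mol reaction energy in electronic energy between the separate, relaxed molecules of the two sides at ωB97M-V/def2-TZVP//B3LYP-D3(BJ)/def2-SVP in the gas phase.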